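I start at the reactant end, with the partners as drawn: `COC[S-:8].C[S:3][S:5]C1CC1>>COC[S:8][S:5]C1CC1.C[S-:3]`. I read the left side. S8 carries the negative charge. It stands at the end of a short chain: a methyl group on oxygen, a methylene carbon, then S8. That puts the oxygen two bonds from S8. The other molecule holds S3 and S5, joined to each other. S3 bears a methyl group. S5 bears a cyclopropyl ring, three carbons. Now I read the right side. S8 is bonded to S5. S3 keeps only its methyl group and carries the negative charge. So S8-S5 forms and S5-S3 breaks. That makes one bond forming and one breaking, and S5 is the atom they share. The ring is drawn the same on both sides, and so is the chain with the oxygen. I count the charge as well: one negative charge on the left, one on the right.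

The step drawn here, read from left to right, is a thiol-disulfide exchange, in which a thiolate attacks one sulfur of a disulfide and the other sulfur leaves as a thiolate. This calculation treats one thiolate anion and one disulfide in a continuum model of the solvent, with no explicit solvent molecule and with no thiol or added base.

I fix my terms now. What follows is electronic energy at B3LYP-D3(BJ)/ma-def2-SVP (with p functions on hydrogen) in a conductor-like polarizable continuum model of water, with each barrier counted from the complex of the two partners, wherever nothing else is named; the geometries were optimised in that medium too. Also, by bond order is meant the Wiberg bond order in the IAO basis.

I take S8-S5 and S5-S3 as the two bonds to watch, and I stay with them. 1% into the stretch of the path in which the bonds change, the electronic energy at B3LYP-D3(BJ)/ma-def2-SVP (with p functions on hydrogen) in a conductor-like polarizable continuum model of water stands at 1.6 kcal/mol above the complex of the two partners; S8-S5 is 3.34 Å long (bond order 0.06), S5-S3 is 2.13 Å long (0.94).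

S5 is the shared atom, so I ask about the pair. Do the two bonds change one after the other, or together? Along the path S5-S3 and S8-S5 change together. The path runs in two stages through a single transition state, with no minimum between them.

Next I want the top of the path. Where does the transition state lie? The transition state is reached at 56% of the stretch of the path in which the bonds change. In the calculation the saddle point carries a 6.3 kcal/mol barrier above the complex of the two partners, in electronic energy at B3LYP-D3(BJ)/ma-def2-SVP (with p functions on hydrogen) in a conductor-like polarizable continuum model of water. Beside it stands a 15.0 kcal/mol barrier above the complex of the two partners, in electronic energy at ωB97M-V/def2-TZVP//B3LYP-D3(BJ)/ma-def2-SVP (with p functions on hydrogen) in a conductor-like polarizable continuum model of water.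

I still want a second measure of position for that saddle point. By bond order, how far has the pair changed at the transition state? The two forming and breaking bonds have made 57% of their change in bond order at the transition state, on average: by that measure (under 40% early, over 60% late) it is central; where it lies on the way, in per cent of the stretch, is another measure.

I commit to that and move on along the path. Past the transition state, I look again at S5, the atom between S3 and S8. 75% into the stretch of the path in which the bonds change, the electronic energy at B3LYP-D3(BJ)/ma-def2-SVP (with p functions on hydrogen) in a conductor-like polarizable continuum model of water stands at 5.2 kcal/mol above the complex of the two partners; S8-S5 is 2.21 Å long (bond order 0.81), S5-S3 is 2.94 Å long (0.17).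

At 75% of that stretch the path is not yet at its end: the energy there lies 2.7 kcal/mol above the minimum at the product end of the path. The calculation gives a reaction energy of 2.5 kcal/mol between the minima at the two ends of the path, in electronic energy at B3LYP-D3(BJ)/ma-def2-SVP (with p functions on hydrogen) in a conductor-like polarizable continuum model of water.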